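The question is how the four cycloaddition paths between `Cl[C:4]1=[CH:9]C[CH:6]=[CH:7]1` and `FC[CH:5]=[O:2]` compare at their transition states. In the ring of five carbons, the chlorine sits on C4, an internal carbon of the diene. C4 is double-bonded to C9, and C7 is double-bonded to C6. C9 and C6 are the diene termini, and a methylene carbon bridges them. C9 is bonded to C4, and C6 is bonded to C7, which bears only hydrogen. In the aldehyde, the carbonyl carbon C5 bears the fluoromethyl group and is double-bonded to O2.

Each diene terminus can bond to C5 or to O2, and that gives the fork. On the meta paths C9-C5 and C6-O2 form; on the para paths C6-C5 and C9-O2 form. Each of these pairs comes in an endo and an exo form, four paths in all. The reacting atoms form a ring of six atoms at each transition state. On every path C5-O2, C9-C4 and C7-C6 each drop to a single bond, and C4-C7 rises to a double bond. The endo meta path leads to `FC[C@H]1O[C@H]2C=C(Cl)[C@@H]1C2`, the exo para path to `FC[C@H]1O[C@H]2C[C@@H]1C=C2Cl`, the endo para path to `FC[C@@H]1O[C@H]2C[C@@H]1C=C2Cl` and the exo meta path to `FC[C@@H]1O[C@H]2C=C(Cl)[C@@H]1C2`.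

The forecaster reasoned that the bond from a diene terminus to C5 would be the decisive event. It reasoned that positive character would then spread over the three remaining diene carbons. On the meta paths the chlorine on C4 would stand at the end of that fragment and would donate its lone pairs. On the para paths it would stand on the central carbon and would only withdraw. The forecaster expected that the meta paths would have clearly lower barriers than the para paths. The forecaster thought that the fluoromethyl group would have no pi system to offer and that its carbon-fluorine bond would meet dipolar repulsion near the chlorine in the endo arrangement. The forecaster expected that exo would have the lower barrier within each pair by a smaller margin than the gap between meta and para.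

The setting, unless another is named: electronic energy, ωB97M-V/def2-TZVP//B3LYP-D3(BJ)/def2-SVP, the gas phase, with a barrier measured from the separated molecules. On the four barriers: the blind forecast that the barriers would rise in the order the exo meta path, the endo meta path, the exo para path and the endo para path does not hold: in rising order of the barrier in electronic energy above the separated molecules at ωB97M-V/def2-TZVP//B3LYP-D3(BJ)/def2-SVP in the gas phase: the endo meta path, 15.7 kcal/mol; the exo meta path, 17.0 kcal/mol, and the endo para path, 17.9 kcal/mol, about the same; the exo para path, 19.7 kcal/mol. Those barriers span a range of 4.0 kcal/mol between the lowest and the highest value of the barrier in electronic energy above the separated molecules at ωB97M-V/def2-TZVP//B3LYP-D3(BJ)/def2-SVP in the gas phase in the series.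

Each barrier belongs to a saddle point with two new bonds in the making. The optimised structures have C9-C5 at 1.95 Å and C6-O2 at 2.11 Å at the transition state of the endo meta path, and C6-C5 at 1.96 Å and C9-O2 at 2.11 Å at the transition state of the exo para path. Beside them stand C6-C5 at 1.96 Å and C9-O2 at 2.08 Å at the transition state of the endo para path, and C9-C5 at 1.92 Å and C6-O2 at 2.17 Å at the transition state of the exo meta path.

Now the verdict on the meta pair. The endo meta path is favoured over the exo meta path, of the paths computed: the barrier in electronic energy above the separated molecules at ωB97M-V/def2-TZVP//B3LYP-D3(BJ)/def2-SVP in the gas phase of the endo meta path lies 1.3 kcal/mol below that of the exo meta path.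

What sets the saddle points apart? The bond orders are of Wiberg's kind, in the IAO basis and the charges are IAO charges, at B3LYP-D3(BJ)/def2-SVP. The transition state is central in all four paths. Which of the two new bonds has come further? At the transition state of the endo meta path, C9-C5 is further along than C6-O2; at the transition state of the exo para path, C6-C5 is further along than C9-O2. At the transition state of the exo meta path, C9-C5 is further along than C6-O2.

At the carbonyl oxygen the calculation finds -0.48 e on O2 at the transition state of the endo meta path and -0.47 e on O2 at the transition state of the exo para path. The remaining two show -0.47 e on O2 at the transition state of the endo para path and -0.50 e on O2 at the transition state of the exo meta path.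

Now the products. The calculation arrives at a reaction energy of -15.4 kcal/mol in electronic energy between the separate, relaxed molecules of the two sides at ωB97M-V/def2-TZVP//B3LYP-D3(BJ)/def2-SVP in the gas phase on the endo meta path. Then comes a reaction energy of -14.2 kcal/mol in electronic energy between the separate, relaxed molecules of the two sides at ωB97M-V/def2-TZVP//B3LYP-D3(BJ)/def2-SVP in the gas phase on the exo para path. Next stands a reaction energy of -14.8 kcal/mol in electronic energy between the separate, relaxed molecules of the two sides at ωB97M-V/def2-TZVP//B3LYP-D3(BJ)/def2-SVP in the gas phase on the endo para path. The fourth product has a reaction energy of -14.9 kcal/mol in electronic energy between the separate, relaxed molecules of the two sides at ωB97M-V/def2-TZVP//B3LYP-D3(BJ)/def2-SVP in the gas phase on the exo meta path.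

The level of the geometries supplies two further numbers for the meta pair, starting with a 10.9 kcal/mol barrier in electronic energy above the separated molecules at B3LYP-D3(BJ)/def2-SVP in the gas phase on the endo meta path. Beside it stands a 12.2 kcal/mol barrier in electronic energy above the separated molecules at B3LYP-D3(BJ)/def2-SVP in the gas phase on the exo meta path.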